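On the board we have a five-membered ring with one oxygen and a bromine on a ring carbon, and beside it a chlorovinyl methyl ketone whose carbonyl oxygen carries a trifluoroborate unit. `Br[c:2]1[cH:5][cH:3]o[cH:4]1.CC(=[O+]\[B-](F)(F)F)/[CH:7]=[CH:6]/Cl>>C/C(=[O+]\[B-](F)(F)F)[C@@H:7]1[C@@H:4]2O[C@@H:3]([CH:5]=[C:2]2Br)[C@H:6]1Cl` In the drawing, C3-C6 forms and C4-C7 forms, and an oxygen-bridged bicycle results. Partner A is `Br[c:2]1[cH:5][cH:3]o[cH:4]1`, which bears C2, C3, C4 and C5, and partner B is `CC(/[CH:7]=[CH:6]/Cl)=[O+]\[B-](F)(F)F`, which bears C6 and C7. We keep in mind that where the path begins, the two partners lie side by side in one complex.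

The IAO charges on the labelled atoms, at B3LYP-D3(BJ)/def2-SVP, in e, each at the reactant end of the path, at the transition state and at the product end: C3 0.02, 0.06, 0.09; C5 -0.21, -0.14, -0.16; C2 -0.13, -0.11, -0.09; C4 0.01, 0.12, 0.09; C6 -0.07, -0.08, -0.10; C7 -0.19, -0.23, -0.16.

C4 is the ring carbon between the ring oxygen and the carbon that bears bromine, and the largest shift toward positive charge among the labelled atoms on the way to the transition state is C4's: 0.11 e. Of the whole shift in charge on the labelled atoms the larger part lies before the transition state.

The Wiberg bond orders (IAO basis, at B3LYP-D3(BJ)/def2-SVP) of the bonds that change, again at the reactant end of the path, the transition state and the product end: C3-C6 0.01, 0.58, 0.94; C4-C7 0.00, 0.13, 0.90; C5-C2 1.24, 1.51, 1.85; C3-C5 1.63, 1.21, 0.98; C2-C4 1.57, 1.31, 0.98; C6-C7 1.74, 1.28, 0.99.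

C3 is the ring carbon on the other side of the oxygen, next to a hydrogen-bearing carbon; C6 is the alkene carbon that carries chlorine, and C7 is the alkene carbon next to the carbonyl group. For these two new bonds the computed orders show that at the transition state C3-C6, which forms, has gone through 61% of its change in bond order, the most among the bonds that form or break, and C4-C7, which forms, through 14%, the least. Both molecules have to change shape to meet in the six-atom ring of the exo transition state: to reach its shape at the transition state partner B needs 21.0 kcal/mol of electronic energy and partner A 14.8 kcal/mol at B3LYP-D3(BJ)/def2-SVP in the gas phase: the larger part of the distortion is partner B's. Against that cost, the chlorovinyl ketone and the bromine-bearing ring hold each other with an electronic interaction energy of -29.8 kcal/mol between the two distorted partners at the transition state at B3LYP-D3(BJ)/def2-SVP in the gas phase. At C4 we have one new bond and one old ring bond. Reactant end of the path, transition state, product end: in that order, the sum of the Wiberg orders of the changing bonds that end at one atom: C4 (C4-C7 and C2-C4): 1.57, 1.44, 1.88, the transition state's the lowest of the three. For the whole step, from the ring with its bromine and the boron-bound ketone, the calculation gives a barrier of 11.3 kcal/mol in electronic energy above the separated molecules at ωB97M-V/def2-TZVP//B3LYP-D3(BJ)/def2-SVP in the gas phase.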